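The reactant `CC1(O)C(=O)OCC1(O)O` is a five-membered lactone. In its labelled form, `CC1(O)[C:7](=[O:5])O[CH2:6][C:9]1(O)[OH:2]`, the carbonyl carbon C7 carries the carbonyl oxygen O5 and the ring oxygen. That ring oxygen is bonded to the methylene carbon C6, and C6 is bonded to C9. C9 carries two hydroxyl groups, one of them made of O2 and H2. Between C9 and C7 stands a quaternary carbon with a methyl group and a hydroxyl group of its own.

What has to happen to reach the product `CC(O)([C:9](=[O:2])O)[C:7]1([OH:5])[CH2:6]O1`? C9-C6 breaks and C6-C7 forms, so the methylene carbon moves from one ring carbon to another and ends in a three-membered ring with C7 and the ring oxygen. O2-H2 breaks and O5-H2 forms, so the proton goes from the hydroxyl group on C9 to the former carbonyl oxygen. C9-O2 rises to a double bond, which leaves a carboxylic acid group at C9, and C7-O5 drops to a single bond. At the transition state the reacting atoms form a ring of six atoms.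

What would one expect from the structures alone? The forecaster reasoned that a carbon-carbon bond must be given up while a three-membered ring closes and the carbonyl carbon becomes pyramidal, so the barrier should be high. It reasoned that the proton relay would offset this only in part. The forecaster pictured the migrating carbon midway between its two partners at the transition state, so it expected a central transition state. The proton was thought to move once O5 had become basic, and the forecaster expected O2-H2 and O5-H2 to change together, with neither leading. The path should therefore run in two stages through one transition state, the shift of the carbon and then the transfer of the proton.

Two conventions are needed for the walk along the path. For the energies, barriers are counted from the minimum at the reactant end of the path; unless something else is named they are given in electronic energy, in the gas phase, at B3LYP-D3(BJ)/def2-SVP. For the bonds, charges are IAO charges and bond orders are Wiberg bond orders in the IAO basis.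

Where do the four bonds stand in the middle of the stretch? The place to look is the methylene carbon between C9 and C7, and the proton between its two oxygens: at 50% of the stretch of the path in which the bonds change the electronic energy at B3LYP-D3(BJ)/def2-SVP in the gas phase is 65.4 kcal/mol above the minimum at the reactant end of the path, with C6-C7 at 1.92 Å (bond order 0.19), O5-H2 at 1.69 Å (0.11), C9-C6 at 2.18 Å (0.55), O2-H2 at 1.00 Å (0.74).

Where does the top of the path lie? In the calculation the transition state comes at 70% of the stretch of the path in which the bonds change. On its character, the blind forecast that the transition state would be central holds: judged by how far the bond changes have come, the transition state is central.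

How high is that top? The path's own level has a barrier in electronic energy above the minimum at the reactant end of the path at B3LYP-D3(BJ)/def2-SVP in the gas phase that comes to 72.3 kcal/mol. On the same geometries the second level yields a barrier in electronic energy above the minimum at the reactant end of the path at ωB97M-V/def2-TZVP//B3LYP-D3(BJ)/def2-SVP in the gas phase that comes to 76.0 kcal/mol. Against the first of these heights, the blind forecast of 48.0 kcal/mol for the barrier in electronic energy above the minimum at the reactant end of the path at B3LYP-D3(BJ)/def2-SVP in the gas phase came out 24.3 kcal/mol too low.

How do carbon shift and proton transfer compare at the top? For the breaking carbon-carbon bond and the arriving proton, C9-C6 is further along than O5-H2 at the transition state. For the two bonds to H2, O2-H2 and O5-H2 are about equally far along at the transition state.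

Do the two bonds to the proton have a sequence along the path? The blind forecast that the two bonds would change together along the path is left without a verdict here.

Does the path divide into parts? As to its form, the forecast that the path would run in two stages does not hold: the path has a single stage.

What remains is the product end, where the three-membered ring and the new hydroxyl group on C7 are the things to inspect: at 100% of the stretch of the path in which the bonds change the electronic energy at B3LYP-D3(BJ)/def2-SVP in the gas phase is 40.6 kcal/mol above the minimum at the reactant end of the path, with C6-C7 at 1.52 Å (bond order 0.89), O5-H2 at 0.97 Å (0.75), C9-C6 at 2.52 Å (0.03), O2-H2 at 1.67 Å (0.11).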